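As drawn, the reaction is `O=S(=O)(/[CH:4]=[CH:7]/c1cc(c(cc1)O)O)NCc1ccc(cc1)C.[CH:2]1=[CH:6][CH:1]=[CH:8]C1>>O=S(NCc1ccc(C)cc1)([C@H:4]1[C@@H:7]([C@@H:2]2C[C@H:8]1[CH:1]=[CH:6]2)c1cc(c(O)cc1)O)=O`. In the substrate, C4 carries the sulfonyl group, and C7 carries a benzene ring with two neighbouring hydroxyl groups. In the cyclopentadiene, C2, C6, C1 and C8 each carry one hydrogen, and a methylene group joins C2 to C8. C7-C2 forms, and C4-C8 forms. C4-C7, C2-C6 and C1-C8 each drop to a single bond, and C6-C1 becomes a double bond. This is a Diels-Alder reaction.

The forecaster was given the drawings, the bonds that change, the method and the questions, and no number. The forecaster reasoned that C7, the carbon beta to sulfur, should be the electrophilic end. It reasoned that charge flowing from the diene into C7 would leave negative charge developing on C4. It expected the aryl group on C7 to resist this through its donation. It concluded that C7-C2 should be shorter than C4-C8 at the saddle. For the barrier, the forecaster reasoned that the sulfonyl group would lower the alkene's acceptor orbital less effectively than a carbonyl or cyano group. It reasoned that the ring on C7 should raise that orbital and lose some conjugation at the transition state. It expected the substituent on C7 to add a further cost. The forecaster reasoned that contact between the diene and the aryl and sulfonyl groups should lower the transition state in the gas phase. Both energies and geometries were taken from OrbMol v2, a neural network potential. The potential was fitted to ωB97M-V with def2-TZVPD. Geometries and energies both include a correction from a small network taught on like steps at the potential's target DFT level.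

At the transition state, C4-C8 at the saddle, 2.19 Å, is shorter than C7-C2, 2.24 Å. The blind forecast of 2.15 Å for C7-C2 at the saddle point turned out 0.09 Å too short. The guess of 2.32 Å for C4-C8 turned out 0.13 Å too long. GFN2-xTB provided the Wiberg bond orders and the charges. The two new bonds show a bond order of 0.29 for C7-C2 in the transition state and a bond order of 0.32 for C4-C8. The former alkene bond has a bond order of 1.48 for C4-C7. Within the cyclopentadiene ring stand a bond order of 1.50 for C2-C6, a bond order of 1.38 for C6-C1 and a bond order of 1.47 for C1-C8. For the completed bonds, the computation shows C7-C2 of length 1.58 Å at the product end and C4-C8 measuring 1.56 Å at the path's product end.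

How high is the climb? Gas-phase electronic energy is meant, counted from the separate molecules. The computed step has a barrier that comes to 11.7 kcal/mol. The blind forecast of 15.0 kcal/mol for the barrier came out 3.3 kcal/mol too high. For the two sides of the step, the calculation arrives at an energy change of -30.8 kcal/mol between the separated, relaxed molecules of both sides. A single initial conformer underlies the barrier. The sulfonyl group on the alkene lies under the diene (endo), and the other approach is not told here.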